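Let us start from what is on the board: `c1coc(/[CH:3]=[CH:6]/[CH:7]=[CH2:2])c1.FC[CH:9]=[O:4]>>FC[C@@H:9]1[C@H:3](c2ccco2)[CH:6]=[CH:7][CH2:2][O:4]1`. C3 carries the furyl ring, C2 is a bare methylene end, and C6 and C7 sit between them in the chain. C9 is the aldehyde carbon, O4 is its oxygen, and the fluoromethyl group stands next to C9. Reading across, C3-C9 and C2-O4 form. C6-C7 rises to a double bond, while C3-C6, C7-C2 and C9-O4 each drop to a single bond.

As drawn, from left to right, this step is a hetero-Diels-Alder reaction of a diene with a heterodienophile.

What height might we give this from the structures alone? The forecaster reasoned that an aldehyde would be a weaker dienophile than an activated alkene. It reasoned that the fluorine and the furyl group would narrow the orbital gap somewhat. For the energy of the whole step, the forecaster reasoned that two pi bonds would become two sigma bonds while one new carbon-carbon double bond appeared, so the step would release energy. It expected less release than from an all-carbon cycloaddition because a carbon-oxygen pi bond would be relatively strong and the product would lose the conjugation between furyl ring and diene.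

Now to the saddle point, and first our terms: unless something else is named, an energy here is an electronic energy at ωB97M-V/def2-TZVP on geometries from B3LYP-D3(BJ)/def2-SVP in the gas phase and a barrier is counted from the separated molecules. The calculation gives a 24.6 kcal/mol barrier in electronic energy above the separated molecules at ωB97M-V/def2-TZVP//B3LYP-D3(BJ)/def2-SVP in the gas phase. The blind forecast of 26.0 kcal/mol for the barrier in electronic energy above the separated molecules at ωB97M-V/def2-TZVP//B3LYP-D3(BJ)/def2-SVP in the gas phase came out 1.4 kcal/mol too high, which counts as a hit.

We now go through the kinds of energy, one term at a time. The zero-point energy comes first, and we write down a 27.1 kcal/mol barrier in electronic energy with zero-point energy above the separated molecules at ωB97M-V/def2-TZVP//B3LYP-D3(BJ)/def2-SVP in the gas phase. Enthalpy is next on the board, with a 25.9 kcal/mol barrier in enthalpy above the separated molecules at ωB97M-V/def2-TZVP//B3LYP-D3(BJ)/def2-SVP in the gas phase. The free energy brings us to a 40.7 kcal/mol barrier in free energy (harmonic, 1 atm) above the separated molecules at ωB97M-V/def2-TZVP//B3LYP-D3(BJ)/def2-SVP in the gas phase.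

The treatment of low modes after Grimme places each vibration's entropy between that of a harmonic oscillator and that of a free rotor, closer to the rotor the softer the vibration, while zero-point energy and enthalpy stay harmonic. With that treatment we have a 41.2 kcal/mol barrier in free energy (low modes after Grimme, 1 atm) above the separated molecules at ωB97M-V/def2-TZVP//B3LYP-D3(BJ)/def2-SVP in the gas phase. The other standard state brings us to a 38.8 kcal/mol barrier in free energy (harmonic, 1 M) above the separated molecules at ωB97M-V/def2-TZVP//B3LYP-D3(BJ)/def2-SVP in the gas phase. Both changes at once leave us at a 39.3 kcal/mol barrier in free energy (low modes after Grimme, 1 M) above the separated molecules at ωB97M-V/def2-TZVP//B3LYP-D3(BJ)/def2-SVP in the gas phase.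

Where do we count from? The two partners can also sit together as a complex, and that minimum is a zero of its own. From there the calculation has a 27.8 kcal/mol barrier in electronic energy above the complex of the two partners at ωB97M-V/def2-TZVP//B3LYP-D3(BJ)/def2-SVP in the gas phase. The Grimme treatment at the same zero carries a 31.2 kcal/mol barrier in free energy (low modes after Grimme, 1 atm) above the complex of the two partners at ωB97M-V/def2-TZVP//B3LYP-D3(BJ)/def2-SVP in the gas phase. Counted from the complex of the two partners the barrier in electronic energy at B3LYP-D3(BJ)/def2-SVP in the gas phase is 5.1 kcal/mol higher than counted from the separated molecules. One caution: in a basis of this size each partner borrows the other's basis functions once the two are close, which lowers the complex and the transition state by a few kcal/mol against the separated molecules (basis-set superposition).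

Now, where does the step lead? The path ends with a reaction energy that comes to -18.7 kcal/mol in electronic energy between the minima at the two ends of the path at ωB97M-V/def2-TZVP//B3LYP-D3(BJ)/def2-SVP in the gas phase. We also note a reaction energy that comes to -14.6 kcal/mol in electronic energy between the minima at the two ends of the path at B3LYP-D3(BJ)/def2-SVP in the gas phase. The two sides show a reaction energy that comes to -25.2 kcal/mol in electronic energy between the separate, relaxed molecules of the two sides at ωB97M-V/def2-TZVP//B3LYP-D3(BJ)/def2-SVP in the gas phase. The blind forecast of -17.0 kcal/mol for the reaction energy in electronic energy between the separate, relaxed molecules of the two sides at ωB97M-V/def2-TZVP//B3LYP-D3(BJ)/def2-SVP in the gas phase came out 8.2 kcal/mol too high.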